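The diene `CO[C:5]1=[CH:1][CH:3]=[CH:7]C1` is a five-membered ring with a methoxy group on C5, one terminus of the diene unit, which runs C5, C1, C3, C7. A ring methylene joins the other terminus, C7, back to C5. The aldehyde `[O:9]=[CH:6]C(F)(F)F` carries a trifluoromethyl group and a hydrogen on the carbonyl carbon C6, and O9 is the carbonyl oxygen. On each of the four paths the carbonyl group adds across C5 and C7, and the reacting atoms form a ring of six atoms. Two bonds form on every path. C6-O9 drops to a single bond, C1-C3 rises to a double bond, and C1-C5 and C3-C7 drop to single bonds. The fork lies in which end of the carbonyl group meets which terminus. On the meta paths C7-C6 and C5-O9 form, as in `CO[C:5]1=[CH:1][CH:3]=[CH:7]C1.FC(F)(F)[CH:6]=[O:9]>>CO[C@:5]12C[C@H:7]([CH:3]=[CH:1]1)[C@@H:6](C(F)(F)F)[O:9]2`. On the ortho paths C5-C6 and C7-O9 form, as in `CO[C:5]1=[CH:1][CH:3]=[CH:7]C1.FC(F)(F)[CH:6]=[O:9]>>CO[C@:5]12C[C@H:7]([CH:3]=[CH:1]1)[O:9][C@@H:6]2C(F)(F)F`. Each way of joining comes in an exo and an endo version, which leaves four paths from the same two molecules.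

From the structures one would expect the trifluoromethyl group to drain electron density from C6 and make that carbon strongly electrophilic. The forecaster reasoned that the methoxy group would push electron density to the far terminus C7. The C7-C6 bond should then be the leading interaction. Positive character should build at C5 as that bond develops, and the methoxy oxygen should stabilise it. O9 would then close onto that carbon. The ortho paths would need C6 to attack the less nucleophilic terminus C5. O9 would then close on C7 with no such stabilisation. The forecaster expected that the meta paths would have lower barriers than the ortho paths. The forecaster assumed that the endo arrangement would cost repulsion between the trifluoromethyl group and the ring. The forecaster expected that the exo path would lie below the endo path in both pairs.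

The level is ωB97M-V/def2-TZVP//B3LYP-D3(BJ)/def2-SVP in the gas phase and the energies are given in electronic energy, unless something else is named; a barrier is counted from the separated molecules. The blind forecast that the barriers would rise in the order the exo meta path, the endo meta path, the exo ortho path and the endo ortho path does not hold: in rising order of the barrier in electronic energy above the separated molecules at ωB97M-V/def2-TZVP//B3LYP-D3(BJ)/def2-SVP in the gas phase: the endo meta path, 3.1 kcal/mol; the exo meta path, 4.9 kcal/mol; the endo ortho path, 13.2 kcal/mol; the exo ortho path, 16.4 kcal/mol.

Within the meta pair, the barrier in electronic energy above the separated molecules at ωB97M-V/def2-TZVP//B3LYP-D3(BJ)/def2-SVP in the gas phase of the exo meta path lies 1.8 kcal/mol above that of the endo meta path. The endo meta path is favoured over the exo meta path, of the paths computed. Across the two ways of joining, the barrier in electronic energy above the separated molecules at ωB97M-V/def2-TZVP//B3LYP-D3(BJ)/def2-SVP in the gas phase of the endo ortho path lies 10.1 kcal/mol above that of the endo meta path. The series has a range of 13.3 kcal/mol between the lowest and the highest value of the barrier in electronic energy above the separated molecules at ωB97M-V/def2-TZVP//B3LYP-D3(BJ)/def2-SVP in the gas phase in the series.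

Now the reaction energies. In rising order of the reaction energy in electronic energy between the separate, relaxed molecules of the two sides at ωB97M-V/def2-TZVP//B3LYP-D3(BJ)/def2-SVP in the gas phase: the exo meta path, -23.4 kcal/mol; the endo meta path, -22.3 kcal/mol; the exo ortho path, -15.5 kcal/mol, and the endo ortho path, -15.3 kcal/mol, about the same. Does the reaction energy go along with the barrier across the four paths?

Among the four paths, in four of the five pairs that differ in both, the lower barrier in electronic energy above the separated molecules at ωB97M-V/def2-TZVP//B3LYP-D3(BJ)/def2-SVP in the gas phase goes with the lower reaction energy between the separate, relaxed molecules of the two sides, in the other one with the higher; in one further pair the barrier differs though the reaction energy does not.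

Next come the transition states. By bond order is meant the Wiberg bond order in the IAO basis, at B3LYP-D3(BJ)/def2-SVP. How far have the forming bonds come on each path? Take the exo meta path, with its forming bonds C7-C6 and C5-O9. In the calculation, C7-C6 stands at 48% of its change in bond order at the transition state of the exo meta path, and C5-O9 stands at 18% of its change in bond order. At the transition state of the exo meta path, C7-C6 is further along than C5-O9, and the transition state of the exo meta path is early. The endo meta path forms C7-C6 and C5-O9 too. Here C7-C6 stands at 51% of its change in bond order at the transition state of the endo meta path, and C5-O9 stands at 19% of its change in bond order. At the transition state of the endo meta path, C7-C6 is further along than C5-O9, and the transition state of the endo meta path is early.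

On the ortho side the forming bonds are C5-C6 and C7-O9. For the exo ortho path, C5-C6 stands at 50% of its change in bond order at the transition state of the exo ortho path, and C7-O9 stands at 41% of its change in bond order. The transition state of the exo ortho path is central. The endo ortho path comes next: C5-C6 stands at 52% of its change in bond order at the transition state of the endo ortho path, and C7-O9 stands at 38% of its change in bond order. The transition state of the endo ortho path is central.

The four transition states can also be set side by side by synchronicity. In rising order of the synchronicity at the transition state: the endo meta path, 0.54, and the exo meta path, 0.55, about the same; the endo ortho path, 0.85, and the exo ortho path, 0.90, about the same. Each path also has a mean over its two forming bonds. The two forming bonds have made 33% of their change in bond order on average at the transition state of the exo meta path, and the two forming bonds have made 35% of their change in bond order on average at the transition state of the endo meta path. The two forming bonds have made 45% of their change in bond order on average at the transition state of the endo ortho path, and the two forming bonds have made 46% of their change in bond order on average at the transition state of the exo ortho path. Does the barrier go along with the mean share of bond-order change that the two forming bonds have made?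

Among the four paths, in every pair that differs in both, the lower barrier in electronic energy above the separated molecules at ωB97M-V/def2-TZVP//B3LYP-D3(BJ)/def2-SVP in the gas phase goes with the smaller mean share of their change in bond order that the two forming bonds have made at the transition state; in two further pairs the barrier differs though that share does not.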